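`[CH3:6][OH:5].CC/[CH:9]=[N:4]/C`

The carbon C6 of methanol carries three hydrogens, H6 among them, and the oxygen O5, which carries H5; the imine carbon C9 carries an ethyl group and one hydrogen, and the imine nitrogen N4 carries a methyl group: `[CH3:6][OH:5].CC/[CH:9]=[N:4]/C>>[CH2:6]=[O:5].CC[CH2:9][NH:4]C`. As drawn, from left to right, this step is an uncatalysed transfer of two hydrogens from an alcohol to an imine.

Methanol has two heavy atoms, C6 and O5, joined by a single bond. Of its four hydrogens, two take part: H6 on carbon and H5 on oxygen. The other two stay on C6. The imine is a chain of five heavy atoms: the ethyl group, C9, N4 and the methyl group. As drawn, N4 bears no hydrogen. No formal charge stands on any atom of either molecule.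

Six atoms take part in all: H6, H5, C6, O5, C9 and N4. The two hydrogens that leave methanol sit on neighbouring atoms, C6 and O5, and the two atoms that take them, C9 and N4, are also neighbours. Six bonds change in this step. Bond H6-C6 breaks and H6-C9 forms, so the hydrogen from the methanol carbon ends up on the imine carbon. Bond O5-H5 breaks and H5-N4 forms, so the hydroxyl hydrogen ends up on the imine nitrogen. Bond C6-O5 rises to a double bond, and C9-N4 drops to a single bond. The ethyl group on C9 and the methyl group on N4 keep their bonds as drawn. The right side holds formaldehyde, with C6 bearing two hydrogens, and a secondary amine, with C9 bearing two hydrogens and N4 bearing the former H5.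

Counted from the separated molecules; in this class two molecules meet at the saddle point; all at B3LYP-D3(BJ)/def2-SVP in the gas phase, the geometries and harmonic frequencies too. Vibrations keep half a quantum each even at absolute zero: the zero-point energy; its change on the way to the saddle point goes into the barrier. 20.3 kcal/mol in electronic energy, 19.1 kcal/mol with zero-point energy: a correction of -1.2 kcal/mol. 76 reactions counted for the class: a median correction of -1.3 kcal/mol, four in five between -2.0 kcal/mol and -0.7 kcal/mol. For a further reaction of the class: its electronic barrier less 1.3 kcal/mol, margin 0.7 kcal/mol: enough in at least four of five counted reactions. What the median correction gives here, 19.0 kcal/mol, misses the computed 19.1 kcal/mol by 0.1 kcal/mol: inside the margin. This step's electronic barrier is better taken from ωB97M-V/def2-TZVP, which on the same geometries gives 30.3 kcal/mol.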